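`COC(C[C:2]#[CH:6])OC.C[S:5][OH:7]>>COC(C/[CH:2]=[CH:6]/[S@:5](C)=[O:7])OC`

`CC(C)(C)OC[C:2]#[CH:6].C[S:5][OH:7]>>CC(C)(C)OC/[CH:2]=[CH:6]/[S@:5](C)=[O:7]`

Read from left to right, both reactions drawn here are of one class: each is a syn addition of a sulfenic acid to an alkyne over five centres, giving the vinyl sulfoxide.

The dimethoxymethyl member and the tert-butoxy member share one partner, a sulfenic acid with a methyl group on S5 and a hydroxyl group made up of O7 and H7. They also share one reacting unit, a terminal alkyne whose C6 carries a hydrogen and whose C2 carries a methylene carbon. In both reactions two bonds form, C2-H7 and C6-S5, and one breaks, O7-H7. C2-C6 is drawn triple in the alkyne and double in the product, and S5-O7 single in the sulfenic acid and double in the product. The one change lies on the methylene carbon attached to C2. In the dimethoxymethyl member that carbon bears a dimethoxymethyl group, a carbon with one hydrogen and two methoxy groups. In the tert-butoxy member it bears a tert-butoxy group, an oxygen joined to a carbon with three methyl groups. The changed group stands on no atom that gains or loses a bond, but on a neighbour of one: the methylene carbon lies between it and C2. Each product carries the former H7 on C2 and a methyl sulfoxide on C6, with O7 as the sulfoxide oxygen, and the methylene carbon and S5 are drawn trans across the double bond.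

Electronic energy and the level B3LYP-D3(BJ)/def2-SVP apply to every barrier here; both media use one set of geometries, optimised in the gas phase; which barrier is the lower is said only for gaps over 1.0 kcal/mol; the zero of both barriers is the separated molecules. In the gas phase, the dimethoxymethyl member has a barrier of 9.1 kcal/mol and the tert-butoxy member one of 6.3 kcal/mol; between the two lies a gap of 2.8 kcal/mol, the tert-butoxy member being the lower. The dimethoxymethyl member comes to a barrier of 11.1 kcal/mol in a conductor-like polarizable continuum model of toluene, the tert-butoxy member to one of 8.1 kcal/mol; the gap is 3.0 kcal/mol, and the lower barrier is the tert-butoxy member's. With the change of medium the dimethoxymethyl member's barrier moves by +2.0 kcal/mol and the tert-butoxy member's by +1.8 kcal/mol; the gap, the tert-butoxy member's barrier less the dimethoxymethyl member's, goes from -2.8 kcal/mol to -3.0 kcal/mol: a move of 0.2 kcal/mol. Over 212 counted pairs, made of 169 reactions of this class, the same change of medium moves a barrier by 1.7 kcal/mol in the median and a pair's gap by 0.2 kcal/mol, sizes without sign; eight of ten gaps move by 0.4 kcal/mol or less; among the 99 pairs with a called gap in the gas phase the order is the same in the conductor-like model of toluene for 94, the other way round for none and too close to call for 5; this pair is among those counted. When a further pair of the class is taken up, the estimate of the gap in the conductor-like model of toluene is the gap in the gas phase, to within 0.4 kcal/mol in eight cases of ten; a single barrier is another matter: its median move, 1.7 kcal/mol, is at least twice the gap's, 0.2 kcal/mol; these numbers leave aside how near the continuum model comes to the truth. With 0.2 kcal/mol, the move of this pair's gap lies within the allowance of 0.4 kcal/mol; the order of the two holds, with the tert-butoxy member the lower in the gas phase as in the conductor-like model of toluene.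

How often such an estimate holds was counted on some computed cases of the class; for further cases it may hold less often.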